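`CC(=O)/[CH:3]=[CH:8]/[O:9][CH2:5][C:1]#[CH:4]`

Notes on this step, from the drawing. C3 carries an acetyl group and is double-bonded to C8. C8 carries O9, and O9 is joined to the methylene carbon C5. C5 is bonded to C1, and C1-C4 is the triple bond, with C4 as its terminal carbon. As drawn: `CC(=O)/[CH:3]=[CH:8]/[O:9][CH2:5][C:1]#[CH:4]>>CC(=O)[C@H:3]([CH:4]=[C:1]=[CH2:5])[CH:8]=[O:9]`.

Reading across the arrow, C3-C4 forms and O9-C5 breaks. In the same step C8-O9 rises to a double bond and C3-C8 drops to a single bond. C5-C1 rises to a double bond and C1-C4 drops to a double bond.

The step drawn here, read from left to right, is a propargyl Claisen-type [3,3]-sigmatropic rearrangement to an allene.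

At the transition state the reacting atoms form a ring of six atoms, and the acetyl carbonyl group is s-cis to the reacting C3-C8 double bond.

The forecaster reasoned that the acetyl group on C3 would withdraw electrons and that O9 would push them in. It expected this polarisation to stabilise the transition state and to put the barrier a little below that of an unsubstituted ether. It thought the s-cis arrangement would add a small penalty. The forecaster judged that the new carbon-carbon bond and the new carbonyl would favour the product. It expected the allene and the lost conjugation to cost something, and it concluded that the step would run moderately downhill.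

Now the energies. What follows is electronic energy at ωB97M-V/def2-TZVP on geometries from B3LYP-D3(BJ)/def2-SVP in the gas phase wherever nothing else is named, with each barrier counted from the reactant at its lowest located minimum.

The calculation gives a 35.1 kcal/mol barrier in electronic energy above the reactant at its lowest located minimum at ωB97M-V/def2-TZVP//B3LYP-D3(BJ)/def2-SVP in the gas phase. The blind forecast of 31.0 kcal/mol for the barrier in electronic energy above the reactant at its lowest located minimum at ωB97M-V/def2-TZVP//B3LYP-D3(BJ)/def2-SVP in the gas phase lies 4.1 kcal/mol under the calculated value.

Next, the kinds of energy, one at a time. Zero-point energy brings in a 32.9 kcal/mol barrier in electronic energy with zero-point energy above the reactant at its lowest located minimum at ωB97M-V/def2-TZVP//B3LYP-D3(BJ)/def2-SVP in the gas phase. Enthalpy comes next, with a 32.7 kcal/mol barrier in enthalpy above the reactant at its lowest located minimum at ωB97M-V/def2-TZVP//B3LYP-D3(BJ)/def2-SVP in the gas phase. Free energy gives a 33.5 kcal/mol barrier in free energy (harmonic, 1 atm) above the reactant at its lowest located minimum at ωB97M-V/def2-TZVP//B3LYP-D3(BJ)/def2-SVP in the gas phase.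

The low-mode treatment after Grimme places each vibration's entropy between that of a harmonic oscillator and that of a free rotor, closer to the rotor the softer the vibration, while zero-point energy and enthalpy stay harmonic. With that treatment the saddle point stands at a 33.3 kcal/mol barrier in free energy (low modes after Grimme, 1 M) above the reactant at its lowest located minimum at ωB97M-V/def2-TZVP//B3LYP-D3(BJ)/def2-SVP in the gas phase.

What do other levels make of the same structures? On the geometries optimised at B3LYP-D3(BJ)/def2-SVP, the saddle point's and those of the minima on both sides, the barrier in electronic energy above the reactant at its lowest located minimum in the gas phase comes to 30.7 kcal/mol at B3LYP-D3(BJ)/def2-SVP, 30.8 kcal/mol at B3LYP/6-31G(d), 28.5 kcal/mol at B3LYP-D3(BJ)/6-31G(d), 35.8 kcal/mol at M06-2X/6-31G(d) and 35.1 kcal/mol at ωB97M-V/def2-TZVP.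

Now a shift against the geometry's own level. In electronic energy in the gas phase, the change from B3LYP-D3(BJ)/def2-SVP to M06-2X/6-31G(d)//B3LYP-D3(BJ)/def2-SVP raises the barrier, counted from the reactant at its lowest located minimum, by 5.1 kcal/mol.

Continuum solvent comes last. Going from the gas phase to the SMD (solvation model based on density) continuum model of acetonitrile at B3LYP-D3(BJ)/def2-SVP, in electronic energy, moves the barrier, counted from the reactant at its lowest located minimum, by 0.1 kcal/mol, which counts as about the same. For the other solvent, going from the gas phase to the SMD (solvation model based on density) continuum model of toluene at B3LYP-D3(BJ)/def2-SVP, in electronic energy, moves the barrier, counted from the reactant at its lowest located minimum, by 0.3 kcal/mol, which counts as about the same.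

Where does the step lead? The path ends with a reaction energy of -16.4 kcal/mol in electronic energy between the minima at the two ends of the path at ωB97M-V/def2-TZVP//B3LYP-D3(BJ)/def2-SVP in the gas phase. The blind forecast of -12.0 kcal/mol for the reaction energy in electronic energy between the separate, relaxed molecules of the two sides at ωB97M-V/def2-TZVP//B3LYP-D3(BJ)/def2-SVP in the gas phase lies 4.5 kcal/mol over the calculated value.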